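Look at the ring of six atoms in which the bonds change, and keep the step as drawn in front of you: `C[C@@H:9]([CH:1]=[CH2:5])[CH2:4][C:7](F)=[CH2:3]>>C/[CH:9]=[CH:1]/[CH2:5][CH2:3][C:7](F)=[CH2:4]`. Walk round that ring in the reactant. C5 is doubly bonded to C1, and C1 is joined to C9, which carries the methyl group. C9 is joined to C4, C4 is joined to C7, which carries the fluorine, and C7 is doubly bonded to C3. What has to change? C5-C3 forms and C9-C4 breaks. C1-C9 rises to a double bond, as does C4-C7, while C5-C1 and C7-C3 each drop to a single bond. As drawn, from left to right, this step is a Cope rearrangement. At the saddle point the six atoms lie roughly as in the boat form of cyclohexane.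

Now, how high is the barrier? And is it one number or several? Which number do you get when you change the kind of energy, the level or the medium?

For a start, here the level is ωB97M-V/def2-TZVP//B3LYP-D3(BJ)/def2-SVP in the gas phase, energies are told in electronic energy and a barrier is measured from the reactant at its lowest located minimum, save where something else is named. In the calculation the step has a barrier of 44.3 kcal/mol in electronic energy above the reactant at its lowest located minimum at ωB97M-V/def2-TZVP//B3LYP-D3(BJ)/def2-SVP in the gas phase.

What happens as you move through the kinds of energy? Zero-point energy comes in next, giving a barrier of 43.0 kcal/mol in electronic energy with zero-point energy above the reactant at its lowest located minimum at ωB97M-V/def2-TZVP//B3LYP-D3(BJ)/def2-SVP in the gas phase. Enthalpy brings a barrier of 42.5 kcal/mol in enthalpy above the reactant at its lowest located minimum at ωB97M-V/def2-TZVP//B3LYP-D3(BJ)/def2-SVP in the gas phase. For free energy you find a barrier of 44.3 kcal/mol in free energy (harmonic, 1 atm) above the reactant at its lowest located minimum at ωB97M-V/def2-TZVP//B3LYP-D3(BJ)/def2-SVP in the gas phase. Treat the low modes differently and you have a barrier of 43.7 kcal/mol in free energy (low modes after Grimme, 1 atm) above the reactant at its lowest located minimum at ωB97M-V/def2-TZVP//B3LYP-D3(BJ)/def2-SVP in the gas phase. A standard state is the reference pressure or concentration at which each species is counted when its free energy is given. Change it, and the harmonic treatment gives a barrier of 44.3 kcal/mol in free energy (harmonic, 1 M) above the reactant at its lowest located minimum at ωB97M-V/def2-TZVP//B3LYP-D3(BJ)/def2-SVP in the gas phase. The treatment after Grimme gives a barrier of 43.7 kcal/mol in free energy (low modes after Grimme, 1 M) above the reactant at its lowest located minimum at ωB97M-V/def2-TZVP//B3LYP-D3(BJ)/def2-SVP in the gas phase.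

What about other levels on the same geometries? The barrier in electronic energy above the reactant at its lowest located minimum in the gas phase, always with the saddle point and the minima on both sides as optimised at B3LYP-D3(BJ)/def2-SVP, comes to 37.7 kcal/mol at B3LYP-D3(BJ)/def2-SVP, 36.8 kcal/mol at B3LYP-D3(BJ)/def2-TZVP, 42.3 kcal/mol at M06-2X/def2-TZVP, 44.5 kcal/mol at ωB97X-D/def2-TZVP and 44.3 kcal/mol at ωB97M-V/def2-TZVP. Now compare them with the level of the geometries, one at a time. Begin with one pair: set against B3LYP-D3(BJ)/def2-SVP, B3LYP-D3(BJ)/def2-TZVP//B3LYP-D3(BJ)/def2-SVP moves the barrier, counted from the reactant at its lowest located minimum, by 0.9 kcal/mol: the two values count as about the same; both barriers are in electronic energy in the gas phase. Next, set against B3LYP-D3(BJ)/def2-SVP, M06-2X/def2-TZVP//B3LYP-D3(BJ)/def2-SVP raises the barrier, counted from the reactant at its lowest located minimum, by 4.6 kcal/mol; both barriers are in electronic energy in the gas phase. And then, set against B3LYP-D3(BJ)/def2-SVP, ωB97X-D/def2-TZVP//B3LYP-D3(BJ)/def2-SVP raises the barrier, counted from the reactant at its lowest located minimum, by 6.8 kcal/mol; both barriers are in electronic energy in the gas phase.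

And the medium? Take acetonitrile: at B3LYP-D3(BJ)/def2-SVP, in electronic energy, a conductor-like polarizable continuum model of acetonitrile in place of the gas phase moves the barrier, counted from the reactant at its lowest located minimum, by 0.0 kcal/mol: the two values count as about the same. With the second model, at B3LYP-D3(BJ)/def2-SVP, in electronic energy, the SMD (solvation model based on density) continuum model of acetonitrile in place of the gas phase moves the barrier, counted from the reactant at its lowest located minimum, by 0.5 kcal/mol: the two values count as about the same. Turn to toluene: at B3LYP-D3(BJ)/def2-SVP, in electronic energy, a conductor-like polarizable continuum model of toluene in place of the gas phase moves the barrier, counted from the reactant at its lowest located minimum, by 0.0 kcal/mol: the two values count as about the same. With its second model, at B3LYP-D3(BJ)/def2-SVP, in electronic energy, the SMD (solvation model based on density) continuum model of toluene in place of the gas phase moves the barrier, counted from the reactant at its lowest located minimum, by 0.4 kcal/mol: the two values count as about the same.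

Where does the step lead? It has a reaction energy of -2.2 kcal/mol in electronic energy between the minima at the two ends of the path at B3LYP-D3(BJ)/def2-SVP in the gas phase. It also has a reaction energy of -1.3 kcal/mol in electronic energy between the minima at the two ends of the path at ωB97M-V/def2-TZVP//B3LYP-D3(BJ)/def2-SVP in the gas phase.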